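`C=[C:2](N)[CH:3]=[C:6]=O.[O:7]=[CH2:4]`

The forecaster thought first of a shift: it reasoned that the amino-bearing carbon C2 would swing toward the central ketene carbon C6. It mistakenly expected the amino group to make C2 nucleophilic, though in an enamine the nucleophilic carbon is the far one, here the terminal methylene, and it expected C6 to be the electrophilic site. C3 should then take on the character of a carbene, the forecaster argued, and formaldehyde would capture it through both its carbon and its oxygen. The forecaster reasoned that C6-C2 would be driven on by this pairing and should come out fairly tight at the saddle point, whereas it expected the C3-C4 contact to be still stretched out. The barrier, the forecaster judged, should have to pay for a carbon-carbon bond being broken and for three carbons being rehybridised. Weighing an advanced shift against a ring closure that it pictured as scarcely started, the forecaster concluded that the transition state would be central.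

What has to be known before any of this can be tested? To begin with, who is who: partner A is `C=[C:2](N)[CH:3]=[C:6]=O`, which bears C2, C3 and C6, and partner B is `[CH2:4]=[O:7]`, which bears C4 and O7. As drawn, C6-C2, C3-C4 and C3-O7 are the new bonds, and C3-C2 is lost.

How close has C2 come to C6 at the saddle point? The optimised structure has C6-C2 at 1.75 Å at the transition state, against C6-C2 at 1.50 Å at the product end of the path. On that distance, the blind forecast of 1.95 Å for C6-C2 at the transition state was 0.20 Å too long.

And the contact to the formaldehyde carbon? Here the geometry shows C3-C4 at 1.72 Å. The forecast of 2.15 Å for C3-C4 was 0.43 Å too long. The oxygen contact and the departing bond complete the geometry, with C3-O7 at 2.23 Å and C3-C2 at 1.89 Å.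

Lengths alone do not say how far a bond has come, and a scale is needed: by bond order is meant the Wiberg bond order in the IAO basis, by charge the IAO charge. On that scale C6-C2 stands at 52% of its change in bond order at the transition state, and C3-C4 stands at 67% of its change in bond order. For the other two bonds, C3-O7 stands at 22% of its change in bond order, and C3-C2 stands at 57% of its change in bond order. What does the ring closure look like along the path? Along the path C3-C4 changes before C3-O7. And the shift itself? Along the path C3-C2 and C6-C2 change together. Where does all this leave the saddle point between the two ends? The calculation answers that on average the four forming and breaking bonds stand at 50% of their change in bond order at the transition state. As to its position, the blind forecast that the transition state would be central holds: the transition state is central.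

What remains is the height, and a convention has to be fixed for it: unless something else is named, an energy here is an electronic energy at B3LYP-D3(BJ)/def2-SVP in the gas phase, and a barrier is counted from the separated molecules. Which partner pays? The electronic distortion energy of partner A at B3LYP-D3(BJ)/def2-SVP in the gas phase, 59.9 kcal/mol, is larger than that of partner B, 12.5 kcal/mol. What comes back from the contact of the two is an electronic interaction energy of -8.8 kcal/mol between the two distorted partners at the transition state at B3LYP-D3(BJ)/def2-SVP in the gas phase. The climb comes out as a barrier of 63.6 kcal/mol in electronic energy above the separated molecules at B3LYP-D3(BJ)/def2-SVP in the gas phase. Concerning this height, the blind forecast of 36.0 kcal/mol for the barrier in electronic energy above the separated molecules at B3LYP-D3(BJ)/def2-SVP in the gas phase was 27.6 kcal/mol too low.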